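When `C=C(C)/C=C/Cl` meets `C=CC=O`, how many ways of closing the ring were computed, and what barrier belongs to each?

All four computed paths share their starting structures, and they share most of what happens to the bonds. Label the molecules `C[C:3](=[CH2:5])/[CH:1]=[CH:6]/Cl` and `O=C[CH:2]=[CH2:4]`. In the diene, C5 is the methylene end, C6 is the end that carries chlorine, and C3 carries the methyl group. In the other molecule, C2 carries the aldehyde group and C4 is the methylene end. Every path joins the two ends of the diene to C2 and C4, and two new bonds form. In every path C3-C1 rises to a double bond, C5-C3 drops to a single bond, C1-C6 drops to a single bond, and C2-C4 drops to a single bond. In every transition state the aldehyde's carbonyl group is s-cis to the reacting C2-C4 double bond, and the reacting atoms form a ring of six atoms.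

The fork lies in how the ends pair up, and in a name, endo or exo. Path 3 makes C5-C2 and C6-C4, goes by the name endo, and gives `C[C:3]1=[CH:1][C@@H:6](Cl)[CH2:4][C@@H:2](C=O)[CH2:5]1`. Path 2 makes C5-C4 and C6-C2, goes by the name exo, and gives `C[C:3]1=[CH:1][C@H:6](Cl)[C@@H:2](C=O)[CH2:4][CH2:5]1`. Path 1 makes the same pair as path 2, goes by the name endo, and gives `C[C:3]1=[CH:1][C@@H:6](Cl)[C@@H:2](C=O)[CH2:4][CH2:5]1`. Path 4 makes the same pair as path 3, goes by the name exo, and gives `C[C:3]1=[CH:1][C@H:6](Cl)[CH2:4][C@@H:2](C=O)[CH2:5]1`. Where C6 bonds to C2, the carbons bearing chlorine and the aldehyde group are neighbours in the ring. Where C6 bonds to C4, the methylene carbon C4 stands between them.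

A word on the yardstick before the questions: the bond orders are of Wiberg's kind, in the IAO basis, at B3LYP-D3(BJ)/def2-SVP. Now, how far has each new bond come at each transition state? What barrier does each path have from the common zero? And how do the four transition states compare?

Follow path 3 to its transition state: C5-C2 stands at 25% of its change in bond order at the transition state of path 3, and C6-C4 stands at 44% of its change in bond order. On path 2, C5-C4 stands at 47% of its change in bond order at the transition state of path 2, and C6-C2 stands at 20% of its change in bond order. On path 1, C5-C4 stands at 47% of its change in bond order at the transition state of path 1, and C6-C2 stands at 17% of its change in bond order. On path 4, C5-C2 stands at 27% of its change in bond order at the transition state of path 4, and C6-C4 stands at 43% of its change in bond order.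

Now for the heights of these four saddle points. Unless something else is named, an energy here is an electronic energy at ωB97M-V/def2-TZVP on geometries from B3LYP-D3(BJ)/def2-SVP in the gas phase, and a barrier is counted from the separated molecules. The calculation places the four paths in rising order of the barrier in electronic energy above the separated molecules at ωB97M-V/def2-TZVP//B3LYP-D3(BJ)/def2-SVP in the gas phase: path 1, 15.6 kcal/mol; path 2, 17.4 kcal/mol, and path 3, 17.4 kcal/mol, about the same; path 4, 19.0 kcal/mol. For the two endo paths, path 1 is favoured over path 3, of the paths computed: the barrier in electronic energy above the separated molecules at ωB97M-V/def2-TZVP//B3LYP-D3(BJ)/def2-SVP in the gas phase of path 3 lies 1.8 kcal/mol above that of path 1. Path 2 shares its pair of new bonds with path 1, and the barrier in electronic energy above the separated molecules at ωB97M-V/def2-TZVP//B3LYP-D3(BJ)/def2-SVP in the gas phase of path 1 lies 1.8 kcal/mol below that of path 2. The whole series spans a range of 3.4 kcal/mol between the lowest and the highest value of the barrier in electronic energy above the separated molecules at ωB97M-V/def2-TZVP//B3LYP-D3(BJ)/def2-SVP in the gas phase in the series.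

How do the transition states compare? Take the new bonds of each path in turn. C6-C4 is further along than C5-C2 at the transition state of path 3, and at the transition state of path 2, C5-C4 is further along than C6-C2. At the transition state of path 1, C6-C2 is less advanced than C5-C4, and C6-C4 is further along than C5-C2 at the transition state of path 4. How evenly do the two new bonds move on each path? Here the calculation lists them in rising order of the synchronicity at the transition state: path 1, 0.54; path 2, 0.60; path 3, 0.73, and path 4, 0.77, about the same. And where do the saddle points stand between the starting molecules and the rings? On that question, the transition state is early in all four paths. The four products remain, and their energies stand in rising order of the reaction energy in electronic energy between the separate, relaxed molecules of the two sides at ωB97M-V/def2-TZVP//B3LYP-D3(BJ)/def2-SVP in the gas phase: path 4, -48.2 kcal/mol; path 1, -47.0 kcal/mol, and path 2, -46.9 kcal/mol, and path 3, -46.9 kcal/mol, about the same.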